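`C[N:1]([SiH3:7])[C:3](c1cccc(Cl)c1)=[O:5]`

N1 carries three groups: a methyl group, a silyl group through Si7, with three hydrogens on that silicon, and the carbonyl carbon C3. C3 in turn bears O5, double-bonded, and a benzene ring with a chlorine meta to the point of attachment. The whole step as drawn: `C[N:1]([SiH3:7])[C:3](c1cccc(Cl)c1)=[O:5]>>C/[N:1]=[C:3](\c1cccc(Cl)c1)[O:5][SiH3:7]`. As drawn, from left to right, this step is a 1,3-shift of a silyl group from nitrogen to oxygen. The reactant is one neutral molecule, a tertiary amide with silicon on its nitrogen. O5 has C3 as its sole neighbour, and N1 and O5 are both bonded to that carbon. Si7-N1 breaks and Si7-O5 forms. N1-C3 rises to a double bond, and C3-O5 drops to a single bond. The product is a silyl imidate: N1 now bears the methyl group and a double bond to C3, while O5 bears C3 and Si7. Electronic energies in the gas phase, barriers from the reactant at its lowest located minimum; both levels on geometries from B3LYP-D3(BJ)/def2-SVP. The barrier of this step: 11.9 kcal/mol at B3LYP-D3(BJ)/def2-SVP; 11.4 kcal/mol at B3LYP-D3(BJ)/def2-TZVP; the move, -0.5 kcal/mol. The 185 steps of its class computed alike show -0.5 kcal/mol in the median for that change, eight of ten between -0.9 kcal/mol and -0.2 kcal/mol: this step lies inside that span. For a next step computed alike expect the barrier at B3LYP-D3(BJ)/def2-TZVP within 0.4 kcal/mol of its barrier at B3LYP-D3(BJ)/def2-SVP plus the class's median: the sum lay that near in eight of ten or more of the steps counted. With nothing added this step's barriers at B3LYP-D3(BJ)/def2-SVP and at B3LYP-D3(BJ)/def2-TZVP lie 0.5 kcal/mol apart; adding the median gives 11.4 kcal/mol and leaves 0.0 kcal/mol: within the allowance. This step is one of the 185 steps counted.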